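The bonds to make and to break stand in this drawing of the step: `C/[CH:3]=[CH:4]/[CH2:5][O:9]/[CH:7]=[CH:6]\c1ccccn1>>C[C@@H:3]([CH:4]=[CH2:5])[C@H:6](c1ccccn1)[CH:7]=[O:9]`. Which bond is new? C6-C3 forms, between the carbon that carries the pyridine ring and the carbon that carries the methyl group. Which bond goes? O9-C5 breaks, and that is the link from the ether oxygen to its allyl carbon.

Now walk along the reactant from C3: C3, C4, C5, O9, C7, C6. That is a chain of six atoms. Its two ends are the atoms that join, and the bond that breaks stands in the middle of it.

What happens to the other bonds of the chain? Four are left, and each changes its order. C4-C3 drops to a single bond and C5-C4 rises to a double bond. The double bond of the allyl part thus moves one place along, and C5 ends up as a methylene end. C6-C7 drops to a single bond and C7-O9 rises to a double bond, so the vinyl ether part becomes an aldehyde. Count the double bonds outside the pyridine ring: you find two in the reactant and two in the product, and one carbon-carbon double bond has been traded for a carbon-oxygen one.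

What about the groups on the chain? The pyridine ring, a six-membered ring with one nitrogen, is bound through the carbon next to that nitrogen, and it stays on C6. The methyl group stays on C3. In the product, C3 and C6 are neighbouring stereocentres. C3 bears the methyl group and a vinyl group ending in C5, and C6 bears the pyridine ring and the aldehyde carbon C7.

And the shape on the way across? At the saddle point the reacting atoms form a ring of six atoms, and that ring is a chair. How high does that saddle point lie?

No structure was relaxed in a solvent: each number there rests on single points at the gas-phase geometries and is set against the gas phase; energies are electronic, at B3LYP-D3(BJ)/def2-SVP, the barrier counted from the minimum at the reactant end of the path; 0.5 kcal/mol or less counts as about the same. The calculation finds a barrier of 22.9 kcal/mol in the gas phase. With the conductor-like model, acetonitrile leaves the barrier unchanged to the tenth of a kcal/mol; toluene leaves it unchanged to the tenth of a kcal/mol: both count as about the same as in the gas phase. With SMD, acetonitrile raises the barrier by 0.7 kcal/mol; toluene raises it by 0.6 kcal/mol. Between the conductor-like model and SMD the barrier differs most for acetonitrile: by 0.7 kcal/mol, SMD's being the higher. By charge is meant the IAO charge. The labelled atoms are C3, C4, C5, C6, C7 and O9 of the chain as drawn, where C6-C3 forms, O9-C5 breaks, C4-C3 and C6-C7 drop to single bonds, and C5-C4 and C7-O9 rise to double bonds. Signs aside, the labelled atoms bear 0.21 e more charge at the transition state than at the reactant end of the path. In every 100 of the 2,962 steps computed alike whose labelled atoms bear over 0.10 e more charge, signs aside, at the transition state, acetonitrile in the conductor-like model lowers the barrier in 71, raises it in 9 and leaves it about the same in 20: this step belongs to the 20 with about the same barrier; in SMD acetonitrile raises this step's barrier.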